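Faced with `O=C(N/N=C/c1ccccc1O)[C@@H](c1ccccc1)[OH:3].CC(C)[C:8](=O)[n+:7]1ccc(N2CCCC2)cc1.C[C:6](=O)[O-:1]>>CC(C)[C:8](=O)[O:3][C@@H](C(=O)N/N=C/c1ccccc1O)c1ccccc1.C[C:6](=O)[OH:1].c1c[n:7]ccc1N1CCCC1`, the forecaster thought of an electrophile highly activated by its cationic ring nitrogen. In kind, the step is an acyl transfer from an acyl pyridinium ion to an alcohol, with a carboxylate taking the proton. The forecaster was given the drawings, the bonds that change, the method and the questions, and no number.

What barrier should this step have? The forecaster reasoned that the pyrrolidine donor would offset part of the activation by spreading the charge and strengthening C8-N7. The isobutyryl branch and the substituted carbon of the alcohol should also impede the approach to C8 and raise the barrier. Acetate was thought to give O3 alkoxide character as the proton shifts, so attack should be easy. The forecaster argued that the reactants would lie as a tightly bound ion pair. It reasoned that this pair must give up charge-charge attraction as the charge is neutralised and the carbonyl pyramidalises. Weighing these points, the forecaster concluded with one figure for the barrier.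

What should the changing bonds look like at the saddle point? The forecaster pictured addition and departure merged into one event. It reasoned that the pyridine would be an excellent leaving group and that the tetrahedral adduct would scarcely be a true intermediate. The donor-stabilised pyridine should begin to leave, so C8-N7 should stretch. The forecaster judged the alkoxide-like O3 a strong nucleophile. It expected O3-C8 to be fairly advanced, since O3 would have to bond substantially for the pyridine to be expelled.

How high is the barrier in the calculation? A neural network potential named OrbMol v2 gave both energies and geometries. The potential was fitted to ωB97M-V with def2-TZVPD. A small network trained on like steps at the potential's target DFT level corrected the electronic energies. As for the energies, the zero is the minimum at the start of the path, with gas-phase electronic energy; in that minimum the molecules form a single complex. The step as a whole comes out with a -11.8 kcal/mol reaction energy, from start to end of the path, with the products together as one complex. The climb comes out as an activation barrier of 5.8 kcal/mol. The blind guess of 12.0 kcal/mol for the barrier ended up 6.2 kcal/mol too high. One conformer and arrangement of the partners was followed, and a lower one is not ruled out.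

Where does H3 stand at the transition state? As drawn, H3 is bonded to O3 in the substrate and to O1 in `C[C:6](=O)[OH:1]`. The O3-H3 bond appears with O3-H3 at 1.01 Å in the path's first minimum and O3-H3 at 1.34 Å in the transition state. The H3-O1 bond appears with H3-O1 at 1.10 Å in the transition structure and H3-O1 at 0.98 Å in the path's last minimum. The bond orders are Wiberg values, computed with GFN2-xTB. On that scale the structure has an O3-H3 bond order of 0.24 in the transition state, an H3-O1 bond order of 0.58 and a C6-O1 bond order of 1.29.

How far has the new bond to the acyl carbon come? O3 of the substrate forms a new bond to C8 in the product `CC(C)[C:8](=O)[O:3][C@@H](C(=O)N/N=C/c1ccccc1O)c1ccccc1`. The calculation assigns an O3-C8 bond order of 0.23 in the transition structure. Its lengths are O3-C8 at 1.38 Å at the product end of the path and O3-C8 at 2.13 Å at the transition state. The guess of 1.75 Å for O3-C8 was 0.38 Å too short.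

And the bond that breaks? C8-N7 joins the acyl carbon to the ring nitrogen in the isobutyryl pyrrolidinopyridinium, and that bond is lost in the products. The computed structure has a C8-N7 bond order of 0.85 at the saddle. Beside that stand C8-N7 at 1.48 Å at the path's reactant end and C8-N7 at 1.51 Å at the saddle. The guess of 1.80 Å for C8-N7 proved 0.29 Å too long. Electronic energies contain no zero-point energy, while a hydrogen moves in this step. A hydrogen bond that is not drawn joins a hydrogen on nitrogen that stays on its atom to an oxygen (one bond from C6) at all three points. The path ends with the pyridine off the carbon, and a shallow adduct in between cannot be ruled out at the reference level.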